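`c1coc(/[CH:7]=[CH:3]/[CH:6]=[CH2:1])c1.N#C/[CH:5]=[CH:9]\C#N`

Two new bonds have to be made, C1-C5 and C7-C9; nothing has to be broken outright. The diene `c1coc(/[CH:7]=[CH:3]/[CH:6]=[CH2:1])c1` carries a furyl ring on C7 and ends in the methylene carbon C1. Its partner `N#C/[CH:5]=[CH:9]\C#N` holds one cyano group on C5 and one on C9, both on the same side of the double bond. When C1-C5 forms and C7-C9 forms, C1-C6 drops to a single bond, C3-C7 drops to a single bond and C5-C9 drops to a single bond, while C6-C3 rises to a double bond. The outcome is `N#C[C@@H:5]1[CH2:1][CH:6]=[CH:3][C@@H:7](c2ccco2)[C@@H:9]1C#N`, a cyclohexene in which C7 bears the furyl ring and its neighbour C9 a cyano group. At the saddle point the reacting atoms C1, C6, C3, C7, C9 and C5 form a ring of six atoms, and the approach located is the exo one.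

How high does this saddle point lie above the two molecules, and how does the answer depend on the level chosen for the energy? The saddle point and the minima on both sides were optimised at a single level, and every other level enters as a single point on those geometries. For what comes next, the level is B3LYP-D3(BJ)/def2-SVP in the gas phase and the energies are given in electronic energy, unless something else is named; a barrier is counted from the separated molecules. The optimisation itself yields a barrier in electronic energy above the separated molecules at B3LYP-D3(BJ)/def2-SVP in the gas phase that comes to 8.8 kcal/mol. The ring closure comes with a reaction energy of -38.6 kcal/mol in electronic energy between the separate, relaxed molecules of the two sides at B3LYP-D3(BJ)/def2-SVP in the gas phase.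

What remains when the dispersion term is left out? The energies then give a barrier in electronic energy above the separated molecules at B3LYP/def2-SVP//B3LYP-D3(BJ)/def2-SVP in the gas phase that comes to 19.8 kcal/mol. Stated as a difference, at B3LYP-D3(BJ)/def2-SVP, in electronic energy, the D3(BJ) dispersion term lowers the barrier, counted from the separated molecules, by 11.0 kcal/mol. On the product side the same level has a reaction energy of -27.9 kcal/mol in electronic energy between the separate, relaxed molecules of the two sides at B3LYP/def2-SVP//B3LYP-D3(BJ)/def2-SVP in the gas phase.

What does another hybrid with the same dispersion term and the same basis set give? The single points lead to a barrier in electronic energy above the separated molecules at PBE0-D3(BJ)/def2-SVP//B3LYP-D3(BJ)/def2-SVP in the gas phase that comes to 6.6 kcal/mol. Against the geometry's own level, going from B3LYP-D3(BJ)/def2-SVP to PBE0-D3(BJ)/def2-SVP//B3LYP-D3(BJ)/def2-SVP, in electronic energy in the gas phase, lowers the barrier, counted from the separated molecules, by 2.2 kcal/mol. The cycloadduct is reached with a reaction energy of -49.4 kcal/mol in electronic energy between the separate, relaxed molecules of the two sides at PBE0-D3(BJ)/def2-SVP//B3LYP-D3(BJ)/def2-SVP in the gas phase.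

Two range-separated levels are left. With the basis set kept, the saddle point has a barrier in electronic energy above the separated molecules at ωB97X-D/def2-SVP//B3LYP-D3(BJ)/def2-SVP in the gas phase that comes to 12.7 kcal/mol. Here going from B3LYP-D3(BJ)/def2-SVP to ωB97X-D/def2-SVP//B3LYP-D3(BJ)/def2-SVP, in electronic energy in the gas phase, raises the barrier, counted from the separated molecules, by 3.8 kcal/mol. The step as a whole has a reaction energy of -49.5 kcal/mol in electronic energy between the separate, relaxed molecules of the two sides at ωB97X-D/def2-SVP//B3LYP-D3(BJ)/def2-SVP in the gas phase.

The remaining level changes the basis set as well. For the product it gives a reaction energy of -45.5 kcal/mol in electronic energy between the separate, relaxed molecules of the two sides at ωB97M-V/def2-TZVP//B3LYP-D3(BJ)/def2-SVP in the gas phase. For the saddle point it gives a barrier in electronic energy above the separated molecules at ωB97M-V/def2-TZVP//B3LYP-D3(BJ)/def2-SVP in the gas phase that comes to 15.4 kcal/mol. In this case going from B3LYP-D3(BJ)/def2-SVP to ωB97M-V/def2-TZVP//B3LYP-D3(BJ)/def2-SVP, in electronic energy in the gas phase, raises the barrier, counted from the separated molecules, by 6.6 kcal/mol.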